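`[CH:5]#[N+:3][CH2-:8].C1COC([C:4]#[N:1])O1`

Two bonds have to be made, C5-C4 and C8-N1. I read them off the drawing: `[CH:5]#[N+:3][CH2-:8].C1COC([C:4]#[N:1])O1>>C1COC([C:4]2=[N:1][CH2:8][N:3]=[CH:5]2)O1`. No bond is drawn as breaking. Two bonds do change on the drawing: C4-N1 and C5-N3 are triple on the left and double on the right.

I start on the left. In `[CH:5]#[N+:3][CH2-:8]` three heavy atoms stand in a row: C5, N3, C8. N3 carries the positive formal charge and C8 the negative one. C5 is joined to N3 by a triple bond, and C8 is a methylene end. So both ends of this chain are carbon atoms.

In `[N:1]#[C:4]C1OCCO1` the cyano group is C4 and N1. C4 hangs on a ring carbon that sits between two oxygens. None of the bonds of that ring stands among those to be made.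

Now I pair the ends. C5 goes to C4. C8 goes to N1. Walking round the new ring, I pass C4, N1, C8, N3 and C5, and come back to C4. N3 stays between C8 and C5, so the chain spans the cyano group.

The right side is `[CH:5]1=[N:3][CH2:8][N:1]=[C:4]1C1OCCO1`. It holds two five-membered rings, joined by one single bond. The formal charges on N3 and C8 are gone.

The step drawn here, read from left to right, is a 1,3-dipolar cycloaddition of a nitrile ylide to a nitrile.

I fix my terms and then walk the path. Unless something else is named, an energy here is an electronic energy at B3LYP-D3(BJ)/def2-SVP in the gas phase, and a barrier is counted from the complex of the two partners. The charges are IAO charges and the bond orders are of Wiberg's kind, in the IAO basis.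

Where does the transition state lie? The transition state comes at 33% of the stretch of the path in which the bonds change. Now I look at C5-C4 and C8-N1: at 33% of the stretch of the path in which the bonds change the electronic energy at B3LYP-D3(BJ)/def2-SVP in the gas phase is 8.8 kcal/mol above the complex of the two partners, with C5-C4 at 2.17 Å (bond order 0.30), C8-N1 at 2.48 Å (0.20).

How high is the barrier? The calculation gives a barrier in electronic energy above the complex of the two partners at B3LYP-D3(BJ)/def2-SVP in the gas phase that comes to 8.8 kcal/mol. Beside it stands a barrier in electronic energy above the complex of the two partners at ωB97M-V/def2-TZVP//B3LYP-D3(BJ)/def2-SVP in the gas phase that comes to 10.1 kcal/mol.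

How far have the bond changes come at this transition state? Judged by how far the bond changes have come at the transition state, 23% on average (under 40% early, over 60% late), the transition state is early; the per cent of the stretch says where it lies on the way, which is another measure. Along the path the bonds change in one stage.

Then I return to C5-C4 and C8-N1: at 75% of the stretch of the path in which the bonds change the electronic energy at B3LYP-D3(BJ)/def2-SVP in the gas phase is 21.0 kcal/mol below the complex of the two partners, with C5-C4 at 1.58 Å (bond order 0.94), C8-N1 at 2.01 Å (0.73). The point at 75% of that stretch is not the path's end: its energy stands 36.3 kcal/mol above the minimum at the product end of the path. The step comes with a -57.3 kcal/mol reaction energy in electronic energy between the minima at the two ends of the path at B3LYP-D3(BJ)/def2-SVP in the gas phase.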